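`C[C:5](C)([C:8]#[CH:6])[O:1][S@@:4](=O)c1ccoc1`

The ring of five atoms at the transition state is O1, S4, C6, C8 and C5, and the bonds change inside it in `C[C:5](C)([C:8]#[CH:6])[O:1][S@@:4](=O)c1ccoc1>>C[C:5](C)=[C:8]=[CH:6][S:4](=O)(c1ccoc1)=[O:1]`. Going round the left side: C5 carries the two methyl groups and is tied to O1, O1 is tied to S4, and C8 sits between C5 and the terminal C6 of the triple bond. S4 also holds its own oxygen and the furan ring. Two bonds are at stake: C6-S4 forms and C5-O1 breaks. In the drawing, O1-S4 rises to a double bond, C8-C5 rises to a double bond, and C6-C8 goes from triple to double. The step drawn here, read from left to right, is a [2,3] rearrangement of a propargyl sulfinate to an allenyl sulfone.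

How high is the saddle point of this step? What does that height come to in each kind of energy, and from which zero is it counted?

For a start, the setting, unless another is named: electronic energy, ωB97M-V/def2-TZVP//B3LYP-D3(BJ)/def2-SVP, the gas phase, with a barrier measured from the reactant at its lowest located minimum. Bare electronic energy is the base line of these notes, and it gives the step a barrier that comes to 30.4 kcal/mol above the reactant at its lowest located minimum, in electronic energy at ωB97M-V/def2-TZVP//B3LYP-D3(BJ)/def2-SVP in the gas phase.

Now up the ladder of kinds. Zero-point energy is the next rung, and with it the step has a barrier that comes to 29.3 kcal/mol above the reactant at its lowest located minimum, in electronic energy with zero-point energy at ωB97M-V/def2-TZVP//B3LYP-D3(BJ)/def2-SVP in the gas phase. As a shift, at B3LYP-D3(BJ)/def2-SVP in the gas phase, electronic energy with zero-point energy in place of electronic energy lowers the barrier, counted from the reactant at its lowest located minimum, by 1.1 kcal/mol. Enthalpy comes next, and the step has a barrier that comes to 29.1 kcal/mol above the reactant at its lowest located minimum, in enthalpy at ωB97M-V/def2-TZVP//B3LYP-D3(BJ)/def2-SVP in the gas phase. As a shift, at B3LYP-D3(BJ)/def2-SVP in the gas phase, enthalpy in place of electronic energy lowers the barrier, counted from the reactant at its lowest located minimum, by 1.3 kcal/mol. Harmonic free energy is the following rung, with a barrier that comes to 29.9 kcal/mol above the reactant at its lowest located minimum, in free energy (harmonic, 1 atm) at ωB97M-V/def2-TZVP//B3LYP-D3(BJ)/def2-SVP in the gas phase. As a shift, at B3LYP-D3(BJ)/def2-SVP in the gas phase, free energy (harmonic, 1 atm) in place of electronic energy moves the barrier, counted from the reactant at its lowest located minimum, by 0.5 kcal/mol: the two values count as about the same.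

The treatment of low modes after Grimme gives each vibration an entropy between that of a harmonic oscillator and that of a free rotor, the softer the vibration the closer to the rotor, while zero-point energy and enthalpy stay harmonic. With that treatment the step has a barrier that comes to 29.6 kcal/mol above the reactant at its lowest located minimum, in free energy (low modes after Grimme, 1 atm) at ωB97M-V/def2-TZVP//B3LYP-D3(BJ)/def2-SVP in the gas phase.

The standard state is the last switch on the ladder. Harmonic free energy in the other standard state gives a barrier that comes to 29.9 kcal/mol above the reactant at its lowest located minimum, in free energy (harmonic, 1 M) at ωB97M-V/def2-TZVP//B3LYP-D3(BJ)/def2-SVP in the gas phase. The low-mode treatment in that standard state gives a barrier that comes to 29.6 kcal/mol above the reactant at its lowest located minimum, in free energy (low modes after Grimme, 1 M) at ωB97M-V/def2-TZVP//B3LYP-D3(BJ)/def2-SVP in the gas phase.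

From where is all this counted? Only one molecule stands on the left of the reaction, so no partners have to be brought together. Every count so far began at the reactant at its lowest located minimum. The minimum at the reactant end of the path is a starting point of its own. From it the step has a barrier that comes to 30.3 kcal/mol above the minimum at the reactant end of the path, in electronic energy at ωB97M-V/def2-TZVP//B3LYP-D3(BJ)/def2-SVP in the gas phase.

Where does the step lead? On the right, S4 carries two doubly bonded oxygens, the furan ring and C6, and C6 stands at the end of the double bonds C6-C8 and C8-C5.

The step has a reaction energy that comes to -2.2 kcal/mol between the minima at the two ends of the path, in electronic energy at B3LYP-D3(BJ)/def2-SVP in the gas phase. The step also has a reaction energy that comes to -14.1 kcal/mol between the minima at the two ends of the path, in electronic energy at ωB97M-V/def2-TZVP//B3LYP-D3(BJ)/def2-SVP in the gas phase.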